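`C=[C:4]([N:8]=[C:9]=O)[CH3:2]`

The methyl group C2 and the nitrogen N8 of an isocyanate group sit on one alkene carbon, C4, in the step `C=[C:4]([N:8]=[C:9]=O)[CH3:2]>>C=[C:4]=[N:8][C:9](=O)[CH3:2]`. The steps classed with this one are steps that start from one molecule, taken from two public data sets and computed anew; they share one pattern of bonds with it: a carbon-carbon bond forms, a carbon-carbon bond breaks, a carbon-nitrogen single bond becomes a double bond and a carbon-nitrogen double bond becomes a single bond. For the class it counts which bonds change and which of them share an atom, nothing else in the molecule; no member has more than 10 non-hydrogen atoms. The reactant is a propene skeleton: C4 bears C2, N8 and a methylene end through a double bond. N8 stands between C4 and C9, with a single bond to C4 and a double bond to C9. C9, the central carbon of the isocyanate group, bears the oxygen through a second double bond and has no carbon neighbour. C2 carries three hydrogens and is bonded to C4 alone among the heavy atoms. Between carbons, C2-C9 forms and C2-C4 breaks, so the methyl group stands on C9 in the product. In the same step C4-N8 rises to a double bond and N8-C9 drops to a single bond. At the saddle point C2, C4, N8 and C9 form a ring of four atoms. The product is a ketenimine with an acetyl group on nitrogen: C4 bears two double bonds, one to the methylene carbon and one to N8, and C9 is now a carbonyl carbon bonded to C2 and N8. One level throughout, B3LYP-D3(BJ)/def2-SVP, gas phase, geometries and harmonic frequencies included; in this class one molecule passes through the saddle point; each barrier is taken from the minimum at the reactant end of the path. A barrier with zero-point energy is the electronic barrier plus the change in the energy that vibrations retain at absolute zero. For this step the calculation gives 95.9 kcal/mol in electronic energy and 92.4 kcal/mol with zero-point energy: its correction is -3.5 kcal/mol. 139 steps of the class are counted: their median correction is -2.6 kcal/mol, and four of five run from -3.7 kcal/mol to -1.7 kcal/mol; this step's correction lies inside that range. An estimate for a further step of the class: its electronic barrier with 2.6 kcal/mol taken off, give or take 1.1 kcal/mol; at least four counted steps in five bear that out. Here: 95.9 kcal/mol less 2.6 kcal/mol leaves 93.3 kcal/mol, against 92.4 kcal/mol computed: 0.9 kcal/mol apart, inside the margin.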